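Which bonds change in the step `COC/[CH:8]=[S+:9]/[O-:3].C[C:1]#[C:4]Br>>COC[C@@H:8]1[S:9][O:3][C:4](Br)=[C:1]1C`, and how high is its barrier?

At the saddle point the reacting atoms form a ring of five atoms: C8, S9, O3, C4 and C1, with C1 joined in turn to C8. The step drawn here, read from left to right, is a 1,3-dipolar cycloaddition of a sulfine (a thiocarbonyl oxide) to an alkyne.

The sulfine supplies three of these atoms. Its carbon, C8, carries one hydrogen and a methoxymethyl group and is drawn with a double bond to S9. S9 holds the formal positive charge and is linked to O3 by a single bond, and O3 holds the formal negative charge. The ends of this three-atom unit are C8 and O3, with S9 between them. The alkyne supplies the other two atoms: C1 and C4 share a triple bond, C1 carries a methyl group, and C4 carries the bromine atom.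

Two bonds form, one at each end of the sulfine unit. C8-C1 is a new bond between the sulfine carbon and the methyl-bearing carbon of the alkyne. O3-C4 is a new bond between the sulfine oxygen and the bromine-bearing carbon of the alkyne. C8-S9 drops to a single bond, and C1-C4 drops to a double bond. The link between S9 and O3 is drawn single on both sides of the arrow. The methyl group, the bromine atom and the methoxymethyl group stay outside the bonds that change.

The product is a ring with no formal charges, made up of S9, O3, C4, C1 and C8. Its carbon-carbon double bond carries the methyl group and the bromine atom, and C8 is now a stereocentre, drawn with one defined configuration.

In this class two molecules meet at the saddle point; level, geometries and harmonic frequencies: B3LYP-D3(BJ)/def2-SVP; ideal gases, 298.15 K, 1 atm each; barriers count from the separated molecules. From electronic to Gibbs free energy a barrier adds three changes: zero-point energy, thermal enthalpy, and entropy times minus the temperature. In electronic energy 14.2 kcal/mol, in free energy 27.5 kcal/mol: this reaction's correction comes to +13.3 kcal/mol. The entropy term alone comes to +12.8 kcal/mol: at the saddle point two molecules move as one unit, and free motion has turned into vibration. 615 reactions of the class are counted: their median correction is +13.8 kcal/mol, and four of five run from +12.6 kcal/mol to +15.3 kcal/mol; here it lies inside that range. Among these reactions a correction of +13.8 kcal/mol brought the electronic barrier to the one in free energy, within a margin of 1.5 kcal/mol, in at least four cases in five. This reaction's own sum, 28.0 kcal/mol, misses the computed 27.5 kcal/mol by 0.5 kcal/mol: inside the margin. The def2-SVP basis is too small for the bonds of oxidised sulfur. This step's electronic barrier is better taken from ωB97M-V/def2-TZVP, which on the same geometries gives 25.7 kcal/mol.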